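Student: How does this chain of three nitrogens join onto the triple bond, and how high is the barrier on the way?

Tutor: Start with the drawing, before any energy: `COC(=O)[N-:7]/[N+:1](C)=[N:2]/C.CO[C:4]#[C:6]C>>COC(=O)[N:7]1[N:1](C)[N:2](C)[C:4](OC)=[C:6]1C`. On the left stand two molecules. In the chain, N7 carries the methoxycarbonyl group and the formal negative charge. N1, the middle atom, carries a methyl group and the formal positive charge. N2, at the other end of the chain, carries a methyl group of its own and is drawn double-bonded to N1. In the alkyne, C4 bears a methoxy group and C6 bears a methyl group, and these two carbons are joined by the triple bond. Each reacting atom has a group on it.

Now compare the right side. All those groups stay on their atoms, and the formal charges are gone. N2 is now bonded to C4, and N7 is bonded to C6: these are the two bonds that form, and they close a ring of five atoms, N7, N1, N2, C4 and C6. N2-N1 is drawn single there, and C4-C6 is drawn double.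

The step drawn here, read from left to right, is a 1,3-dipolar cycloaddition of an azimine to an alkyne.

We need two conventions before we go along the path. Energies are given in electronic energy at B3LYP-D3(BJ)/def2-SVP in the gas phase, unless something else is named, and a barrier is counted from the complex of the two partners. By bond order is meant the Wiberg bond order in the IAO basis, by charge the IAO charge.

Keep your eye on the two pairs of atoms that end up bonded, N2 with C4 and N7 with C6: at 27% of the stretch of the path in which the bonds change the electronic energy at B3LYP-D3(BJ)/def2-SVP in the gas phase is 16.7 kcal/mol above the complex of the two partners, with N2-C4 at 2.22 Å (bond order 0.23), N7-C6 at 2.36 Å (0.18).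

Where on this stretch does the transition state lie? The transition state comes at 36% of the stretch of the path in which the bonds change. Judged by how far the bond changes have come, the transition state is early.

How high does it stand? The calculation gives a 17.6 kcal/mol barrier in electronic energy above the complex of the two partners at B3LYP-D3(BJ)/def2-SVP in the gas phase. Beside it stands a 21.1 kcal/mol barrier in electronic energy above the complex of the two partners at ωB97M-V/def2-TZVP//B3LYP-D3(BJ)/def2-SVP in the gas phase.

Along the path the bonds change in one stage.

The same two pairs, N2 with C4 and N7 with C6, are the place to look again: at 73% of the stretch of the path in which the bonds change the electronic energy at B3LYP-D3(BJ)/def2-SVP in the gas phase is 7.4 kcal/mol below the complex of the two partners, with N2-C4 at 1.65 Å (bond order 0.85), N7-C6 at 1.87 Å (0.71). At 73% of that stretch the path is not yet at its end: the energy there lies 45.0 kcal/mol above the minimum at the product end of the path. For the whole step the calculation finds a reaction energy of -52.4 kcal/mol in electronic energy between the minima at the two ends of the path at B3LYP-D3(BJ)/def2-SVP in the gas phase.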